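`C1CC1C[C:3]1(CC2CC2)[N:6]=[N:2][CH2:1][S:4]1`

Two cyclopropylmethyl groups sit on C3, and C3 is bonded to S4 and to N6. C1 is a bare methylene bonded to S4 and to N2. The reactant is a five-membered ring with one sulfur and two adjacent nitrogens in it. The step as drawn is `C1CC1C[C:3]1(CC2CC2)[N:6]=[N:2][CH2:1][S:4]1>>C1CC1C[C-:3](CC1CC1)[S+:4]=[CH2:1].[N:2]#[N:6]`. C1-N2 breaks, N6-C3 breaks, and N2 and N6 leave as dinitrogen. C1-S4 rises to a double bond, and N2-N6 rises to a triple bond. The remaining fragment carries a formal positive charge on S4 and a formal negative charge on C3. The step drawn here, read from left to right, is a loss of dinitrogen from a 2,5-dihydro-1,3,4-thiadiazole to a reactive thiocarbonyl ylide, which goes on to a thiirane in the Barton-Kellogg olefination.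

What has to be known here? How high does the saddle point of this step stand? And when somebody says "the barrier", which kind of energy is meant, and counted from where? A sceptic settles the terms before accepting any figure. The terms are these: unless something else is named, an energy here is an electronic energy at ωB97M-V/def2-TZVP on geometries from B3LYP-D3(BJ)/def2-SVP in the gas phase and a barrier is counted from the reactant at its lowest located minimum.

On those terms, the saddle point of this step has a barrier that comes to 32.6 kcal/mol above the reactant at its lowest located minimum, in electronic energy at ωB97M-V/def2-TZVP//B3LYP-D3(BJ)/def2-SVP in the gas phase. Is that the figure to quote? The vibrations of the molecule have to be asked about next. With zero-point energy included, the step has a barrier that comes to 29.8 kcal/mol above the reactant at its lowest located minimum, in electronic energy with zero-point energy at ωB97M-V/def2-TZVP//B3LYP-D3(BJ)/def2-SVP in the gas phase. Thermal terms are the next thing to examine. In enthalpy, the step comes out with a barrier that comes to 30.1 kcal/mol above the reactant at its lowest located minimum, in enthalpy at ωB97M-V/def2-TZVP//B3LYP-D3(BJ)/def2-SVP in the gas phase. And once free energy is the quantity asked for? The step then has a barrier that comes to 29.5 kcal/mol above the reactant at its lowest located minimum, in free energy (harmonic, 1 atm) at ωB97M-V/def2-TZVP//B3LYP-D3(BJ)/def2-SVP in the gas phase.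

The harmonic picture of soft vibrations invites a further question. The treatment of low modes after Grimme gives each vibration an entropy between that of a harmonic oscillator and that of a free rotor, closer to the rotor the softer the vibration, and it leaves zero-point energy and enthalpy harmonic. What does that treatment give for this saddle point? The calculation arrives at a barrier that comes to 29.4 kcal/mol above the reactant at its lowest located minimum, in free energy (low modes after Grimme, 1 atm) at ωB97M-V/def2-TZVP//B3LYP-D3(BJ)/def2-SVP in the gas phase.

A further choice inside the free energy is the standard state. With harmonic vibrations, the step has a barrier that comes to 29.5 kcal/mol above the reactant at its lowest located minimum, in free energy (harmonic, 1 M) at ωB97M-V/def2-TZVP//B3LYP-D3(BJ)/def2-SVP in the gas phase. With the low modes after Grimme, it has a barrier that comes to 29.4 kcal/mol above the reactant at its lowest located minimum, in free energy (low modes after Grimme, 1 M) at ωB97M-V/def2-TZVP//B3LYP-D3(BJ)/def2-SVP in the gas phase.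

What about the start of the count? A path has its own reactant end, and the minimum there is a starting point in its own right. The step has a barrier that comes to 31.7 kcal/mol above the minimum at the reactant end of the path, in electronic energy at ωB97M-V/def2-TZVP//B3LYP-D3(BJ)/def2-SVP in the gas phase.

Where does the step lead? The step shows a 6.6 kcal/mol reaction energy between the minima at the two ends of the path, in electronic energy at ωB97M-V/def2-TZVP//B3LYP-D3(BJ)/def2-SVP in the gas phase. The same path shows a 10.8 kcal/mol reaction energy between the minima at the two ends of the path, in electronic energy at B3LYP-D3(BJ)/def2-SVP in the gas phase.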